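`C[C:1]([CH:7]=[CH2:5])=[CH2:9].O=C/[CH:8]=[CH:2]/Cl`

Start with the bonds that have to be made and broken. C5-C2 forms and C9-C8 forms: those are the two new bonds. No bond is lost outright. C5-C7, C1-C9 and C2-C8 each drop to a single bond, and C7-C1 rises to a double bond. Take the methyl member as your example and follow the labels through it: `C[C:1]([CH:7]=[CH2:5])=[CH2:9].O=C/[CH:8]=[CH:2]/Cl>>C[C:1]1=[CH:7][CH2:5][C@H:2](Cl)[C@@H:8](C=O)[CH2:9]1`.

Which atoms take part? From the diene, `C[C:1]([CH:7]=[CH2:5])=[CH2:9]`, you have C9, C1, C7 and C5. From the other molecule, `O=C/[CH:8]=[CH:2]/Cl`, you have C8 and C2. Count them round and you get a ring of six atoms at the transition state. That other molecule is the same in all seven members, with chlorine on C2 and the aldehyde group on C8.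

So what differs? The group on C1, and nothing else. Look at where that atom stands. C1 takes no new bond itself, yet it is joined directly to C9, one partner in the new C9-C8 bond, while C7 stands between C1 and C5. In the product the group still stands on C1, now an atom of the ring double bond.

How would you sort the seven? Use the atom that joins the group to C1. That atom is carbon in the methyl, ethyl, cyclopropyl and trifluoromethyl groups, oxygen in the methoxy and acetoxy groups, and sulfur in the methylsulfonyl group. You can see one from each set in `C=CC(=C)C(F)(F)F`, `C=CC(=C)OC` and `C=CC(=C)S(C)(=O)=O`.

Two questions are now open. How high is the barrier for each member, and what else changes along with it from member to member?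

A word on the energies first: energies are given in electronic energy at ωB97M-V/def2-TZVP//B3LYP-D3(BJ)/def2-SVP in the gas phase, unless something else is named, and a barrier is counted from the separated molecules. Put the methyl group beside the group bound through sulfur. In the calculation, the barrier in electronic energy above the separated molecules at ωB97M-V/def2-TZVP//B3LYP-D3(BJ)/def2-SVP in the gas phase for the methylsulfonyl member, 15.4 kcal/mol, is lower than that for the methyl member, 17.2 kcal/mol. Now set the cyclopropyl group beside the ethyl group: the barrier in electronic energy above the separated molecules at ωB97M-V/def2-TZVP//B3LYP-D3(BJ)/def2-SVP in the gas phase for the cyclopropyl member, 16.4 kcal/mol, and that for the ethyl member, 16.6 kcal/mol, are about the same. Then pair the acetoxy group with the trifluoromethyl group: the barrier in electronic energy above the separated molecules at ωB97M-V/def2-TZVP//B3LYP-D3(BJ)/def2-SVP in the gas phase for the acetoxy member, 16.1 kcal/mol, and that for the trifluoromethyl member, 16.7 kcal/mol, are about the same. And the methoxy group? The highest barrier in electronic energy above the separated molecules at ωB97M-V/def2-TZVP//B3LYP-D3(BJ)/def2-SVP in the gas phase in the series is 19.7 kcal/mol, for the methoxy member. How wide is the whole spread? The calculation gives a range of 4.3 kcal/mol between the lowest and the highest value of the barrier in electronic energy above the separated molecules at ωB97M-V/def2-TZVP//B3LYP-D3(BJ)/def2-SVP in the gas phase in the series.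

Now look at the transition state itself, one quantity at a time. How long is C5-C2 across the members? In rising order of the length of C5-C2 at the transition state: the methoxy member, 2.05 Å, and the ethyl member, 2.06 Å, and the methyl member, 2.06 Å, and the acetoxy member, 2.08 Å, and the cyclopropyl member, 2.08 Å, about the same; the trifluoromethyl member, 2.14 Å, and the methylsulfonyl member, 2.17 Å, about the same.

Next, turn from lengths to bond orders: bond orders are Wiberg bond orders in the IAO basis, at B3LYP-D3(BJ)/def2-SVP. Where on the path does the saddle point stand? The transition state is early in all seven members. Which of the two new bonds has come further? C5-C2 stands at 46% of its change in bond order at the transition state of the methyl member, and C9-C8 stands at 24% of its change in bond order. With oxygen on C1, you can put the two members next to each other: at the transition state of the methoxy member, C5-C2 is further along than C9-C8, and at the transition state of the acetoxy member, C5-C2 is further along than C9-C8. Turn to the group bound through sulfur: C5-C2 stands at 41% of its change in bond order at the transition state of the methylsulfonyl member, and C9-C8 stands at 28% of its change in bond order. Then the trifluoromethyl group: C5-C2 stands at 41% of its change in bond order at the transition state of the trifluoromethyl member, and C9-C8 stands at 26% of its change in bond order.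

Last comes the energy of the whole reaction, from the two molecules to the ring. In rising order of the reaction energy in electronic energy between the separate, relaxed molecules of the two sides at ωB97M-V/def2-TZVP//B3LYP-D3(BJ)/def2-SVP in the gas phase: the methylsulfonyl member, -51.5 kcal/mol, and the acetoxy member, -50.6 kcal/mol, and the trifluoromethyl member, -50.5 kcal/mol, about the same; the cyclopropyl member, -48.5 kcal/mol, and the ethyl member, -48.2 kcal/mol, and the methyl member, -47.9 kcal/mol, and the methoxy member, -47.7 kcal/mol, about the same. Does the reaction energy go along with the barrier here?

Among the seven members, in every pair that differs in both, the lower barrier in electronic energy above the separated molecules at ωB97M-V/def2-TZVP//B3LYP-D3(BJ)/def2-SVP in the gas phase goes with the lower reaction energy between the separate, relaxed molecules of the two sides; in four further pairs the barrier differs though the reaction energy does not.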